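`COC(=O)[C:5]1=[CH:6][C@H:2]2C[C@@H](c3ncco3)[C@@H:7]1[O:4][C:1]2=O`

Start with what the drawing alone guarantees. C5 carries the methyl ester group and is drawn double to C6. C7 is bonded to C5 and carries the lactone oxygen O4. C2 is bonded to C6 and carries the lactone carbonyl carbon C1.

What exactly changes? The reaction as drawn is `COC(=O)[C:5]1=[CH:6][C@H:2]2C[C@@H](c3ncco3)[C@@H:7]1[O:4][C:1]2=O>>COC(=O)[C:5]1=[CH:7][C@H](c2ncco2)C[CH:2]=[CH:6]1.O=[C:1]=[O:4]`. As drawn, from left to right, this step is a retro-Diels-Alder loss of carbon dioxide from the bicyclic adduct of a 2-pyrone and an alkene. The structures demand this much: C2-C1 breaks, C7-O4 breaks, C5-C6 drops to a single bond, and O4-C1, C2-C6 and C5-C7 rise to double bonds.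

How hard should that be? The forecaster reasoned that the barrier would depend on how far the two single bonds must stretch. It thought that positive charge at C7 would spread over the unsaturated ester and ease the barrier, but it was mistaken about that spread: the charge can reach C6, but not the ester group on C5, the middle carbon of the allyl unit. The forecaster expected carbon dioxide to be a good leaving fragment. And the energy balance? The forecaster expected the strong double bonds of carbon dioxide and the conjugated diene to outweigh the lost lactone and bicycle.

What sort of figure will it be? Energies are given in electronic energy at ωB97M-V/def2-TZVP//B3LYP-D3(BJ)/def2-SVP in the gas phase, unless something else is named, and a barrier is counted from the reactant at its lowest located minimum. How high, then, is the saddle point? The calculation finds a 40.7 kcal/mol barrier in electronic energy above the reactant at its lowest located minimum at ωB97M-V/def2-TZVP//B3LYP-D3(BJ)/def2-SVP in the gas phase. The blind forecast of 29.0 kcal/mol for the barrier in electronic energy above the reactant at its lowest located minimum at ωB97M-V/def2-TZVP//B3LYP-D3(BJ)/def2-SVP in the gas phase was 11.7 kcal/mol too low.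

What becomes of that figure once the molecule may vibrate? Zero-point energy is the vibrational energy that a molecule retains even at absolute zero. Counting it brings a 38.1 kcal/mol barrier in electronic energy with zero-point energy above the reactant at its lowest located minimum at ωB97M-V/def2-TZVP//B3LYP-D3(BJ)/def2-SVP in the gas phase. Enthalpy brings a 38.5 kcal/mol barrier in enthalpy above the reactant at its lowest located minimum at ωB97M-V/def2-TZVP//B3LYP-D3(BJ)/def2-SVP in the gas phase. Free energy yields a 37.4 kcal/mol barrier in free energy (harmonic, 1 atm) above the reactant at its lowest located minimum at ωB97M-V/def2-TZVP//B3LYP-D3(BJ)/def2-SVP in the gas phase. The treatment of soft vibrations and the standard state remain to be checked, and there the calculation arrives at a 37.5 kcal/mol barrier in free energy (low modes after Grimme, 1 M) above the reactant at its lowest located minimum at ωB97M-V/def2-TZVP//B3LYP-D3(BJ)/def2-SVP in the gas phase.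

Does the choice of functional and basis set matter, with the geometries left alone? On the geometries optimised at B3LYP-D3(BJ)/def2-SVP, the saddle point's and those of the minima on both sides, the barrier in electronic energy above the reactant at its lowest located minimum in the gas phase comes to 34.4 kcal/mol at B3LYP-D3(BJ)/def2-SVP, 31.4 kcal/mol at B3LYP-D3(BJ)/def2-TZVP, 37.3 kcal/mol at PBE0-D3(BJ)/def2-TZVP, 38.8 kcal/mol at ωB97X-D/def2-TZVP and 40.7 kcal/mol at ωB97M-V/def2-TZVP.

What of a surrounding medium? Going from the gas phase to a conductor-like polarizable continuum model of acetonitrile at B3LYP-D3(BJ)/def2-SVP, in electronic energy, moves the barrier, counted from the reactant at its lowest located minimum, by 0.5 kcal/mol, which counts as about the same, and going from the gas phase to a conductor-like polarizable continuum model of toluene at B3LYP-D3(BJ)/def2-SVP, in electronic energy, moves the barrier, counted from the reactant at its lowest located minimum, by 0.2 kcal/mol, which counts as about the same.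

Where does the step lead? The calculation reports a -2.9 kcal/mol reaction energy in electronic energy between the minima at the two ends of the path at ωB97M-V/def2-TZVP//B3LYP-D3(BJ)/def2-SVP in the gas phase. The blind forecast of -14.0 kcal/mol for the reaction energy in electronic energy between the separate, relaxed molecules of the two sides at ωB97M-V/def2-TZVP//B3LYP-D3(BJ)/def2-SVP in the gas phase was 14.4 kcal/mol too low.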